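The forecaster saw the structures, the bonds that change, the level, the medium and the question put to it, and it saw no number of the calculation. The drawn step runs `C/[N:7]=[C:3](C)/[CH:6]=[C:4](/CC#N)[CH3:2]>>C[NH:7]/[C:3](C)=[CH:6]\[C:4](CC#N)=[CH2:2]`. As drawn, from left to right, this step is a [1,5] sigmatropic shift of hydrogen from a methyl group, cis to the imine carbon and facing the lone pair of nitrogen, to the nitrogen of a 1-azadiene, giving a dienamine.

The chain can be read off the drawing. The methyl carbon C2 is joined to C4, C4 to C6, C6 to C3, and C3 to N7. N7 and C3 each bear a methyl group, and C4 also bears the cyanomethyl group. H2 leaves C2 and ends on N7: the H2-C2 bond breaks and the H2-N7 bond forms. C3-N7 drops to a single bond and C4-C6 drops to a single bond, while C2-C4 rises to a double bond and C6-C3 rises to a double bond.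

How high should the climb be? The forecaster reasoned that the atoms of the chain would have to gather into a compact ring. It expected a price for this, and for a hydrogen that must bridge two centres at once. The forecaster argued that nitrogen should lower the cost somewhat against an all-carbon chain, since its lone pair and electronegativity should suit a partially protonic hydrogen. The forecaster assumed that the cyanomethyl group should neither strongly help nor hinder. The forecaster inferred a barrier from these costs.

Where should the hydrogen stand at the top? The forecaster pictured a concerted shift with a roughly symmetric geometry. It expected H2 near the midpoint between C2 and N7. It guessed a length for each of the two bonds to H2. The forecaster concluded that the transition state would be central.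

How high is the climb in the calculation? Unless the sentence names something else, read every energy as free energy (low modes after Grimme, 1 atm) at ωB97M-V/def2-TZVP on geometries from B3LYP-D3(BJ)/def2-SVP in the gas phase and every barrier as measured from the minimum at the reactant end of the path. Between the two ends, the calculation has a 3.2 kcal/mol reaction energy between the minima at the two ends of the path, in free energy (low modes after Grimme, 1 atm) at ωB97M-V/def2-TZVP//B3LYP-D3(BJ)/def2-SVP in the gas phase. For the step itself it gives a 25.9 kcal/mol barrier above the minimum at the reactant end of the path, in free energy (low modes after Grimme, 1 atm) at ωB97M-V/def2-TZVP//B3LYP-D3(BJ)/def2-SVP in the gas phase. The blind forecast of 31.0 kcal/mol for the barrier in free energy (low modes after Grimme, 1 atm) above the minimum at the reactant end of the path at ωB97M-V/def2-TZVP//B3LYP-D3(BJ)/def2-SVP in the gas phase lies 5.1 kcal/mol over the calculated value.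

Where does H2 stand at the top? Start on the carbon side. In the calculation the path opens with H2-C2 at 1.09 Å at the reactant end of the path and passes through H2-C2 at 1.39 Å at the transition state. The forecast of 1.42 Å for H2-C2 is 0.03 Å longer than the calculated value and counts as a hit. On the nitrogen side the path ends with H2-N7 at 1.02 Å at the product end of the path and passes through H2-N7 at 1.32 Å at the transition state. The forecast of 1.30 Å for H2-N7 is 0.02 Å shorter than the calculated value and counts as a hit.

How far has each bond come at that point? Charges are IAO charges and bond orders are Wiberg bond orders in the IAO basis, at B3LYP-D3(BJ)/def2-SVP. The two bonds to hydrogen carry an H2-C2 bond order of 0.45 at the transition state and an H2-N7 bond order of 0.44. H2-C2 has covered 53% of the way to its product bond order, and H2-N7 has covered 49% of the way to its product bond order. The two forming and breaking bonds have made 51% of their change in bond order on average. At the transition state, H2-C2 and H2-N7 are about equally far along. Along the chain, the computed structure carries a C2-C4 bond order of 1.31 at the transition state and a C6-C3 bond order of 1.28. The other two bonds of the chain carry a C4-C6 bond order of 1.49 and a C3-N7 bond order of 1.53. The calculation has a synchronicity of 0.96 at the transition state, and the path runs in one stage. The blind forecast that the transition state would be central holds: the transition state is central.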